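Start with what is drawn: `n1c([C@H](C[OH:6])O)cc2c(scc2)c1.c1n(C)cc[n+:7]1[C:3](=O)C.C(=O)(C(C)C)[O-:8]>>[O:6](C[C@H](O)c1cc2ccsc2cn1)[C:3](C)=O.CC(C)C([OH:8])=O.c1[n:7]cn(C)c1`. Three partners stand on the left. The substrate carries a primary hydroxyl group, O6 with its H6, on a methylene carbon next to the stereocentre. That stereocentre bears a second hydroxyl group and a fused ring system with a ring nitrogen and a ring sulfur. The acetyl methylimidazolium has its acetyl carbon C3 on ring nitrogen N7, and the five-membered ring carries the formal positive charge. The isobutyrate holds the formal negative charge on O8. On the right, O6 carries the acetyl group as an ester, O8 carries the former H6 in neutral isobutyric acid, and N7 sits in neutral methylimidazole. Reading the two sides against each other, O6-C3 forms, H6-O8 forms, C3-N7 breaks and O6-H6 breaks.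

The change drawn is an acyl transfer from an acyl imidazolium ion to an alcohol, with a carboxylate taking the proton.

The forecaster saw the drawings, the bonds that change, the method and the questions, but no number. The forecaster pictured a tight ion pair in the gas phase on the reactant side. It expected the carboxylate to lie against the cationic ring. The forecaster reasoned that part of this stabilisation would be lost as charge moves during the attack of O6 on C3. That loss should raise the barrier. The forecaster argued that the acetyl methylimidazolium was a very strong acylating agent with an excellent neutral leaving group. The step should also be strongly downhill as the charges cancel, and that should keep the barrier down. An extra cost should come from bending the carbonyl at C3 and from O6 reaching C3 while tethered to the carboxylate.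

The forecaster reasoned that a free alkoxide would be much more basic than the carboxylate. H6 should therefore stop short of moving fully ahead of the O6-C3 bond formation. The forecaster argued that the hydroxyl group would turn strongly acidic as O6 bonds to the cationic acetyl carbon. The proton should then be well into its shuttle at the saddle point. It should sit close to the centre between O6 and O8, slightly nearer O6. The forecaster concluded with one value for the barrier and one each for O6-H6 and H6-O8.

Now the calculation. A neural network potential named OrbMol v2 provided the energies and geometries. The potential imitates ωB97M-V with def2-TZVPD. A small network taught on like steps at the potential's target DFT level adjusted the electronic energies and left the geometries unchanged. Gas-phase electronic energy is meant, measured from the minimum at the start of the path; in that minimum the molecules lie together as a single complex.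

How high is the step? It comes to a 7.9 kcal/mol barrier. The blind forecast of 14.0 kcal/mol for the barrier proved 6.1 kcal/mol too high. The step carries a -17.8 kcal/mol reaction energy, between the path's two minima, with the products together as one complex. Only one starting arrangement and conformer of the partners was followed.

Now the geometry. Bond orders are Wiberg values, taken from GFN2-xTB. For the new carbon-oxygen bond, the optimised structures have O6-C3 measuring 1.90 Å at the saddle point and O6-C3 measuring 1.36 Å at the path's product end. This contact carries a bond order of 0.36 for O6-C3 at the saddle. The bond to the imidazole nitrogen shows a C3-N7 length of 1.45 Å at the path's reactant end and C3-N7 measuring 1.52 Å at the saddle point. That same bond carries a bond order of 0.82 for C3-N7.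

The proton remains. Around H6, the two bonds carry a bond order of 0.40 for O6-H6 and a bond order of 0.43 for H6-O8. On the O6 side, the computation yields an O6-H6 distance of 1.00 Å at the reactant end of the path and O6-H6 measuring 1.20 Å in the transition structure. The guess of 1.18 Å for O6-H6 ended up 0.02 Å too short. On the O8 side, the computed geometries have H6-O8 of length 0.98 Å at the product end and H6-O8 measuring 1.21 Å in the transition state. The forecast of 1.26 Å for H6-O8 lay 0.05 Å too long. Zero-point energy is not part of the electronic energies, and a hydrogen moves in this step. At the end of this path the imidazole has left the carbon; a shallow tetrahedral adduct on the way is not ruled out at the reference level.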